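The forecaster could see the two drawn structures, the list of bonds that change, and the method that was to be used. It could see no number from the calculation.

What do the structures show? The reactant is `[H]/[N:9]=[CH:4]/[CH:7](O)[CH:2]=O`, the product `O=[CH:2][NH:9]/[CH:4]=[CH:7]/O`. In the reactant the formyl carbon C2 is bonded to C7, the carbon that bears the hydroxyl group. In the product C2 is bonded to the nitrogen N9. So N9-C2 forms and C2-C7 breaks. Between reactant and product C7-C4 rises to a double bond, and N9-C4 drops to a single bond. The reacting atoms C2, C7, C4 and N9 make up a ring of four atoms at the saddle point.

How high did the forecaster think the barrier would be? The forecaster reasoned that a four-membered arrangement would give poor overlap at both termini, so it expected a high barrier. It thought that the carbonyl character of the migrating carbon should soften this, because its pi system could accept density from the nitrogen lone pair. It also expected the hydroxyl group to stabilise the developing enol character.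

Where did it expect the transition state to lie? The forecaster judged the product to be the more stable side, so the transition state should not be late. With two heavy-atom bonds exchanging, it guessed a central position.

What of the two lengths? The forecaster reasoned that nitrogen would be the better nucleophile toward the carbonyl carbon, and it thought that the carbon-carbon bond would loosen readily. It therefore expected the forming bond to be somewhat shorter than the breaking one at the saddle point.

What geometry does the calculation give? The saddle point shows lengths of 1.59 Å for N9-C2 and 2.01 Å for C2-C7 at the transition state.

How far has each bond changed there? Here by bond order is meant the Wiberg bond order in the IAO basis, by charge the IAO charge, at B3LYP-D3(BJ)/def2-SVP on the data set's geometries. The calculation gives a bond order of 0.78 for N9-C2 at the transition state and a bond order of 0.44 for C2-C7. The two flanking bonds of the ring show a bond order of 1.25 for C7-C4 and a bond order of 1.53 for N9-C4. As shares of the whole change: N9-C2 has made 63% of its change in bond order, and C2-C7 has made 55% of its change in bond order. On the average of the two: the two forming and breaking bonds have made 59% of their change in bond order on average. The calculation also gives a synchronicity of 0.94 at the transition state.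

Where does the charge sit? The calculation puts 0.26 e on C2 at the transition state, -0.04 e on C7 and -0.28 e on N9.

Now the energies need a convention: what follows is electronic energy at B3LYP-D3/TZVP in the gas phase wherever nothing else is named, with each barrier counted from the reactant as the data set optimised it on its own. The energies are the RGD1 data set's own, at B3LYP-D3/TZVP; the set assigned the saddle point to this reaction with a trained classifier and reports no path followed from it at a DFT level; bond orders and charges are ours, at B3LYP-D3(BJ)/def2-SVP on the data set's geometries.

How high is the climb? The calculation gives a 53.6 kcal/mol barrier in electronic energy at B3LYP-D3/TZVP in the gas phase (above the reactant as the data set optimised it on its own).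

How do the two sides compare? The calculation gives a reaction energy of -10.0 kcal/mol in electronic energy at B3LYP-D3/TZVP in the gas phase (between the molecules of the two sides, each as the data set optimised it on its own).

And the way back? For the back reaction the calculation gives a reverse barrier of 63.6 kcal/mol in electronic energy at B3LYP-D3/TZVP in the gas phase (above the product as the data set optimised it on its own).

The verdicts come guess by guess. On the barrier: the blind forecast of 45.0 kcal/mol for the barrier in electronic energy at B3LYP-D3/TZVP in the gas phase (above the reactant as the data set optimised it on its own) came out 8.6 kcal/mol too low.

On the position of the saddle point: the blind forecast that the transition state would be central holds: the transition state is central.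

On the forming bond: the blind forecast of 1.95 Å for N9-C2 at the transition state came out 0.36 Å too long.

On the breaking bond: the forecast of 2.05 Å for C2-C7 came out 0.04 Å too long, which counts as a hit.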